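What sits on and next to the reacting atoms can be read off the reaction as drawn: `CN(C)C(=O)[C:3]1=[CH:13][CH2:6][CH2:4][CH:10]=[CH:9]1.[CH2:12]=[CH2:1]>>CN(C)C(=O)[c:3]1[cH:13][cH:6][cH:4][cH:10][cH:9]1.[CH3:12][CH3:1]`. The step drawn here, read from left to right, is a transfer of two hydrogens from a dihydroarene to an alkene, drawn as one step. The ring molecule is a six-membered carbon ring whose two double bonds, C3-C13 and C10-C9, are joined through the single bond C9-C3. The two remaining ring positions, C6 and C4, are neighbouring methylene carbons linked by the single bond C6-C4. H6 is one of the two hydrogens on C6, and H4 is one of the two on C4. Neither C6 nor C4 carries a substituent. The ring's one substituent is a dimethylamide group, attached through its carbonyl carbon to C3, which carries no hydrogen. C13 stands between C3 and C6, while C9 and C10 lie between C3 and C4 on the other side of the ring. C13, C9 and C10 each bear one hydrogen. The other molecule is ethene: C12 and C1 are joined by a double bond, and each bears two hydrogens and no other group. Two carbon-hydrogen bonds break, H6-C6 and C4-H4, and two new ones form, H6-C12 and H4-C1. C12-C1 drops to a single bond. In the ring, C6-C4, C6-C13, C4-C10 and C9-C3 gain double-bond character, while C3-C13 and C10-C9 give up double-bond character. What is new is a benzene ring, in which C6 and C4 bear one hydrogen each and C3 keeps the dimethylamide group, and ethane, with three hydrogens on each of C12 and C1. The geometries come from B3LYP-D3(BJ)/def2-SVP; the barriers, electronic energies in the gas phase, count from the separated molecules. Between M06-2X/def2-TZVP and ωB97M-V/def2-TZVP this step's barrier moves by +1.7 kcal/mol: from 32.2 kcal/mol to 33.9 kcal/mol. Of its class 33 steps are computed alike: for them that move has a median of +1.3 kcal/mol, and eight of ten lie between +0.9 kcal/mol and +1.7 kcal/mol: this step lies at the upper edge of that span. In eight of ten or more of these steps the class's median, added to the barrier at M06-2X/def2-TZVP, gave the barrier at ωB97M-V/def2-TZVP to within 0.4 kcal/mol: on a next step of the class computed alike allow for that much. For this step the sum is 33.5 kcal/mol and the barrier at ωB97M-V/def2-TZVP 33.9 kcal/mol: 0.4 kcal/mol apart, within the allowance; without the median added the miss is 1.7 kcal/mol; this step is itself among the 33 steps counted.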